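The groups at the reacting atoms can be read straight off the drawing: `Fc1cccc([CH2:1][OH:9])c1.C/[CH:5]=[N:4]/C>>Fc1cccc([CH:1]=[O:9])c1.C[CH2:5][NH:4]C`. As drawn, from left to right, this step is an uncatalysed transfer of two hydrogens from an alcohol to an imine.

The alcohol is `[OH:9][CH2:1]c1cccc(F)c1`. Its C1 is a methylene carbon joined to the ring, to O9 and to two hydrogens. One of these is H1, and the other stays on C1 throughout. O9 carries H9 and is joined to nothing else beyond C1. The ring is a benzene ring of six carbons with one fluorine on it. That fluorine stands meta to the alcohol arm, with one ring carbon between the two positions. The imine is `C/[CH:5]=[N:4]/C`. Its C5 carries a methyl group and one hydrogen and is double-bonded to N4, and N4 carries a second methyl group. Neither molecule has a formal charge.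

Two bonds break: H1-C1 on the carbon of the alcohol and O9-H9 on its oxygen. Two bonds form: H1-C5 on the carbon of the imine and H9-N4 on its nitrogen. The hydrogen from carbon ends on carbon, and the hydrogen from oxygen ends on nitrogen. C1-O9 rises to a double bond, and C5-N4 drops to a single bond. No carbon, oxygen or nitrogen of one molecule becomes bonded to one of the other: the two partners trade hydrogens alone. The ring, its fluorine and both methyl groups are carried through as they stand. On the right stand `[O:9]=[CH:1]c1cccc(F)c1`, an aldehyde with one hydrogen left on C1, and `C[CH2:5][NH:4]C`, a secondary amine with an ethyl group and a methyl group on N4.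

Barriers from the separated molecules, in electronic energy, in the gas phase, on geometries optimised at B3LYP-D3(BJ)/def2-SVP. This step's barrier reads 26.3 kcal/mol at M06-2X/def2-TZVP and 26.3 kcal/mol at ωB97M-V/def2-TZVP, a move by 0.0 kcal/mol. In its class, 50 steps computed alike, the same change comes to -0.2 kcal/mol in the median and to between -0.7 kcal/mol and +0.2 kcal/mol in eight of ten: this step lies inside that span. A small median move, -0.2 kcal/mol: what counts on a next step of this class computed alike is the allowance, 0.5 kcal/mol around the barrier at M06-2X/def2-TZVP with the median added: it held in eight of ten or more of these steps. For this step too the sum came within the allowance: 26.1 kcal/mol, 0.2 kcal/mol from its barrier at ωB97M-V/def2-TZVP; with nothing added the two barriers lie 0.0 kcal/mol apart; this step is itself among the 50 steps counted.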